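What actually happens, bond by bond, in `CC(C)C(C)(C)[C:1]#[CH:7].Cl[B:2](Cl)[Cl:5]>>CC(C)C(C)(C)/[C:1](=[CH:7]/[Cl:5])[B:2](Cl)Cl`?

Let us take it slowly and read the structures. C1-B2 forms, C7-Cl5 forms and B2-Cl5 breaks: two new bonds and one lost. In the alkyne `CC(C)C(C)(C)[C:1]#[CH:7]`, C1 is the inner carbon of the triple bond, joined to a carbon that carries two methyl groups and an isopropyl group. C7 is the terminal carbon, with its hydrogen. In `Cl[B:2](Cl)[Cl:5]`, B2 holds three chlorines, and Cl5 is one of them. In `CC(C)C(C)(C)/[C:1](=[CH:7]/[Cl:5])[B:2](Cl)Cl`, B2 stands on C1 with two chlorines, and Cl5 stands on C7 beside the hydrogen. B2 and Cl5 start in one molecule and end on neighbouring carbons, so C1, C7, B2 and Cl5 are the four atoms to watch. As drawn, from left to right, this step is a haloboration of an alkyne, boron and the halogen adding to one side over four centres.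

Two conventions come next, for everything that carries a number. Here is the one for energies: what follows is electronic energy at B3LYP-D3(BJ)/def2-SVP in the gas phase, with each barrier counted from the complex of the two partners, wherever nothing else is named. And for the bonds, by bond order is meant the Wiberg bond order in the IAO basis, by charge the IAO charge.

Now we can walk along the path. Where does the transition state lie? The transition state comes at 51% of the stretch of the path in which the bonds change.

Now look at C1, B2, Cl5 and C7: once 50% of the stretch of the path in which the bonds change lies behind, the electronic energy at B3LYP-D3(BJ)/def2-SVP in the gas phase has come to 19.4 kcal/mol above the complex of the two partners; C1-B2 measures 1.71 Å (bond order 0.66), C7-Cl5 measures 2.45 Å (0.23), B2-Cl5 measures 1.93 Å (0.82).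

How high is the barrier that the two partners have to cross? In the calculation the step needs a 19.4 kcal/mol barrier at B3LYP-D3(BJ)/def2-SVP in the gas phase, in electronic energy, above the complex of the two partners. Beside it stands a 22.1 kcal/mol barrier at ωB97M-V/def2-TZVP//B3LYP-D3(BJ)/def2-SVP in the gas phase, in electronic energy, above the complex of the two partners.

How far have the three bonds come at the transition state, taken as a group? At the transition state the three forming and breaking bonds stand, on average, at 43% of their change in bond order; under 40% counts as early and over 60% as late, so it is central; the per cent of the stretch measures something else, the place on the way.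

And how do C7-Cl5 and B2-Cl5 stand against C1-B2 at that same place? At the transition state, C7-Cl5 is less advanced than C1-B2, and at the transition state, B2-Cl5 is less advanced than C1-B2.

Do the bonds change together, or one after the other, along the whole path? Along the path C7-Cl5 lags behind C1-B2, and along the path B2-Cl5 lags behind C1-B2. Along the path C7-Cl5 and B2-Cl5 change together. Bond by bond, C1-B2 reaches half of its change at 37% of the stretch of the path in which the bonds change, C7-Cl5 reaches half of its change at 61% of that stretch, and B2-Cl5 reaches half of its change at 64% of that stretch. The path has a single stage.

On the other side of the barrier, look again at C1-B2, C7-Cl5 and B2-Cl5: once 99% of the stretch of the path in which the bonds change lies behind, the electronic energy at B3LYP-D3(BJ)/def2-SVP in the gas phase has come to 2.4 kcal/mol below the complex of the two partners; C1-B2 measures 1.56 Å (bond order 0.95), C7-Cl5 measures 1.79 Å (0.98), B2-Cl5 measures 2.59 Å (0.15).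

At 99% of that stretch the path is not yet at its end: the energy there lies 7.2 kcal/mol above the minimum at the product end of the path. The calculation gives a -9.6 kcal/mol reaction energy at B3LYP-D3(BJ)/def2-SVP in the gas phase, in electronic energy, between the minima at the two ends of the path.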